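The groups on the reacting atoms can be read straight from the reaction as drawn, `C[c:2]1[n:6][n:5](-c2cccc(C3OCCO3)c2)[c:7](=O)[o:1]1>>C[C:2]#[N+:6][N-:5]c1cccc(C2OCCO2)c1.O=[C:7]=[O:1]`. In the reactant, `C[c:2]1[n:6][n:5](-c2cccc(C3OCCO3)c2)[c:7](=O)[o:1]1`, a methyl group sits on C2, an aryl group sits on N5, and an exocyclic carbonyl oxygen sits on C7, while N6 and O1 carry no substituent. The ring runs from O1 to C2, on to N6 and N5, then to C7 and back to O1, which makes five ring atoms, and its one ring double bond lies between C2 and N6. The aryl group is a benzene ring with a second substituent in the meta position relative to N5: a dioxolane ring, joined through the carbon that stands between its two oxygen atoms. No bond of the aryl group or of the dioxolane ring is among those that change.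

C7 stands between N5 and O1 and bears the carbonyl oxygen, giving it three bonds to heteroatoms as drawn. The unit made of C7, O1 and the carbonyl oxygen is attached to the rest of the ring at two points, through O1 to C2 and through C7 to N5. Cutting at those two points releases that unit as carbon dioxide, `O=[C:7]=[O:1]`, and two bonds break: C2-O1 and N5-C7. C7-O1 rises to a double bond in the released molecule. The other product is the open chain `C[C:2]#[N+:6][N-:5]c1cccc(C2OCCO2)c1`, where C2-N6 rises to a triple bond as drawn. In this chain N6 bears a formal positive charge, and N5 bears a formal negative charge and keeps the aryl group. The methyl group stays on C2. How high is the barrier to this loss of carbon dioxide?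

Energies are electronic, at B3LYP-D3(BJ)/def2-SVP; the barrier is counted from the minimum at the reactant end of the path; each number in a solvent rests on single points at the gas-phase geometries and is set against the gas phase; 0.5 kcal/mol or less counts as about the same. For this ring opening the calculation finds a barrier of 53.6 kcal/mol in the gas phase. For acetonitrile, the conductor-like model lowers the barrier by 4.1 kcal/mol; SMD lowers it by 3.7 kcal/mol. For toluene, the conductor-like model lowers the barrier by 2.1 kcal/mol; SMD lowers it by 1.7 kcal/mol. Of the two solvents in the conductor-like model, acetonitrile gives the lower barrier, by 2.0 kcal/mol. By charge is meant the IAO charge. The labelled atoms are the ring atoms of the reactant as drawn, C2, N6, N5, C7 and O1: C2-O1 and N5-C7 break at them, and the computed order of C2-N6, C7-O1 and N6-N5 goes up. At the transition state the labelled atoms bear about as much charge, signs aside, as at the reactant end of the path. Of every 100 steps computed alike whose labelled atoms bear about as much charge, signs aside, at the transition state, acetonitrile in the conductor-like model lowers the barrier in 46, leaves it about the same in 36 and raises it in 18: this step is one of the 46 with the lower barrier; in SMD acetonitrile lowers this step's barrier.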